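Notes to self, groups at the reacting atoms first, straight off the drawing: `C[C@:3]1([CH:9]=O)[CH:1]=[CH:4][CH:8]=[C:7]1OC(F)(F)F>>C[C:3]1=[CH:1][CH:4]=[CH:8][C@@:7]1(OC(F)(F)F)[CH:9]=O`. The step drawn here, read from left to right, is a [1,5]-sigmatropic shift of an acyl group around a cyclopentadiene ring.

Reactant: the ring has five carbon atoms, and four of them are alkene carbons, with the double bonds between C1 and C4 and between C7 and C8. C3 is the one saturated ring carbon. It carries a methyl group and the formyl group, whose carbon is C9, and its ring neighbours are C1 and C7. That makes four different substituents on C3, so it is a stereocentre. C7, right next door, is an alkene carbon with the trifluoromethoxy group attached through oxygen. C1, C4 and C8 each carry one hydrogen and no other substituent.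

The methyl group stays on C3 and the trifluoromethoxy group stays on C7 throughout. The formyl group stays intact too: C9 keeps its oxygen and its hydrogen, and what changes at C9 is the ring carbon it is attached to. No bond to oxygen or fluorine changes, and the ring stays five-membered.

Now the bonds. C9-C3 breaks and C9-C7 forms, so the formyl carbon passes to the adjacent ring carbon. In the same step the ring's double bonds shift: C7-C8 drops to a single bond, C4-C1 drops to a single bond, C3-C1 rises to a double bond, and C8-C4 rises to a double bond.

New in the product: C7 is the saturated ring carbon and a stereocentre, bearing both the formyl and the trifluoromethoxy groups, while C3 is an alkene carbon with the methyl group as its one substituent.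

Barriers from the reactant at its lowest located minimum, in electronic energy, in the gas phase, on geometries optimised at B3LYP-D3(BJ)/def2-SVP. From M06-2X/def2-TZVP to ωB97M-V/def2-TZVP this step's barrier goes from 15.4 kcal/mol to 16.8 kcal/mol: by +1.4 kcal/mol. That move has a median of +1.6 kcal/mol in its class (136 steps computed alike) and runs from +1.2 kcal/mol to +1.9 kcal/mol in eight of ten: this step lies inside that span. In eight of ten or more of these steps the class's median, added to the barrier at M06-2X/def2-TZVP, gave the barrier at ωB97M-V/def2-TZVP to within 0.4 kcal/mol: on a next step of the class computed alike allow for that much. For this step too the sum came within the allowance: 17.0 kcal/mol, 0.2 kcal/mol from its barrier at ωB97M-V/def2-TZVP; taken as it is, the barrier at M06-2X/def2-TZVP misses that at ωB97M-V/def2-TZVP by 1.4 kcal/mol; this step is one of the 136 steps counted.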